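Student: How high is the barrier for splitting this four-membered lactone into a ketone and ketene, and what does the transition state look like?

Let us begin with what the forecaster could see. It had the drawn structures, the list of bonds that change, the level and the medium, and no number from the calculation. The reactant is `C[C@:2]1(c2cccc(Cl)c2)[CH2:9][C:5](=O)[O:1]1`. Its ring has four atoms: O1, C2, C9 and C5. C2 carries a methyl group and a chlorophenyl group, C9 is a methylene carbon, and C5 bears the carbonyl oxygen outside the ring. The products are `C[C:2](c1cccc(Cl)c1)=[O:1]` and `O=[C:5]=[CH2:9]`. Two ring bonds are given up: C9-C2 breaks and O1-C5 breaks. In the drawings C2-O1 rises to a double bond, and C9-C5 rises to a double bond as well.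

From these structures alone, the forecaster reasoned that the two ring bonds should stretch unevenly. It reasoned that C2 could carry positive charge with help from the lone pair of O1 and from the aryl ring, while C9 could carry negative charge next to the carbonyl group at C5. The forecaster concluded that C9-C2 would be strongly stretched at the transition state. It thought that O1-C5 would be lengthened only a little there. The forecaster argued that the opening ring should help, yet it expected a costly climb, since two sigma bonds are given up and ketene was thought to be a high-energy product. With one bond mostly gone and the other hardly touched, the forecaster judged that the transition state should count as central.

Now to the optimised geometries, bond by bond. The carbon-carbon ring bond starts with C9-C2 measuring 1.55 Å at the reactant end of the path, and at the saddle point the calculation finds C9-C2 measuring 2.42 Å at the transition state. On that distance, the forecast of 2.15 Å for C9-C2 came out 0.27 Å too short. The acyl-oxygen bond starts with O1-C5 measuring 1.37 Å at the reactant end of the path, and the saddle-point structure has O1-C5 measuring 1.61 Å at the transition state. The forecast of 1.65 Å for O1-C5 came out 0.04 Å too long, which counts as a hit.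

Lengths tell only part of how far a bond has come. A word on terms: by bond order is meant the Wiberg bond order in the IAO basis, by charge the IAO charge, at B3LYP-D3(BJ)/def2-SVP. The saddle point shows a C9-C2 bond order of 0.29 at the transition state and an O1-C5 bond order of 0.61. In terms of progress, C9-C2 has made 70% of its change in bond order, and O1-C5 has made 42% of its change in bond order. As a mean, the two breaking bonds have made 56% of their change in bond order on average. Regarding the position along the path, the blind forecast that the transition state would be central holds: the transition state is central.

That leaves the height you asked about. For the energies, what follows is electronic energy at ωB97M-V/def2-TZVP on geometries from B3LYP-D3(BJ)/def2-SVP in the gas phase wherever nothing else is named, with each barrier counted from the minimum at the reactant end of the path. The products lie at a reaction energy of 23.2 kcal/mol in electronic energy between the minima at the two ends of the path at ωB97M-V/def2-TZVP//B3LYP-D3(BJ)/def2-SVP in the gas phase. The climb to the saddle point comes out as a 54.5 kcal/mol barrier in electronic energy above the minimum at the reactant end of the path at ωB97M-V/def2-TZVP//B3LYP-D3(BJ)/def2-SVP in the gas phase. For this last item, the blind forecast of 40.0 kcal/mol for the barrier in electronic energy above the minimum at the reactant end of the path at ωB97M-V/def2-TZVP//B3LYP-D3(BJ)/def2-SVP in the gas phase came out 14.5 kcal/mol too low.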